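`CC(=O)OC[C@:9]12[CH:2]=[CH:4][C@H:11]([CH2:5][CH2:3]1)[C:7](C#N)=[C:10]2C#N`

C9-C3 and C11-C5 are the two bonds that have to break, and the drawing shows no new bond between atoms that started apart: `CC(=O)OC[C@:9]12[CH:2]=[CH:4][C@H:11]([CH2:5][CH2:3]1)[C:7](C#N)=[C:10]2C#N>>CC(=O)OC[c:9]1[cH:2][cH:4][cH:11][c:7](C#N)[c:10]1C#N.[CH2:5]=[CH2:3]`. The step drawn here, read from left to right, is a retro-Diels-Alder loss of an alkene from a bicyclooctadiene to an arene. A sceptic checks that drawing atom by atom before accepting a word of it. C9 is bonded to C2, C3 and C10 and carries the methylene that leads to the ester group. C11 is bonded to C4, C5 and C7 and carries a hydrogen. So C9 and C11 are the two bridgeheads, and three bridges of two carbons each run between them. C2 and C4 are drawn with a double bond between them, and so are C7 and C10, while C3 and C5 are drawn with a single bond. C7 and C10 each carry a cyano group. Now count the atoms on the right of the arrow. C9, C2, C4, C11, C7 and C10 all stand in the one six-membered ring of the arene, with the ester side chain still on C9 and both cyano groups still on C7 and C10. C3 and C5 leave as ethene, and C5-C3 rises to a double bond. C11 keeps its hydrogen, so no hydrogen moves between the two fragments.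

The structures end there; energies and bond lengths have to come from the calculation. What follows is electronic energy at B3LYP-D3(BJ)/def2-SVP in the gas phase wherever nothing else is named, with each barrier counted from the minimum at the reactant end of the path. The bond orders are of Wiberg's kind, in the IAO basis.

Take C9 and C3, then C11 and C5: how long are the two bonds between them, and at what energy? 2% into the stretch of the path in which the bonds change, the electronic energy at B3LYP-D3(BJ)/def2-SVP in the gas phase stands at 6.3 kcal/mol above the minimum at the reactant end of the path; C9-C3 is 1.72 Å long (bond order 0.87), C11-C5 is 1.66 Å long (0.90). Where does the transition state for the loss of C9-C3 and C11-C5 lie? The transition state lies at 45% of the stretch of the path in which the bonds change. Judged by how far the bond changes have come, the transition state is central. How long are C9-C3 and C11-C5 at that point, and what bond orders do they have there? 45% into the stretch of the path in which the bonds change, the electronic energy at B3LYP-D3(BJ)/def2-SVP in the gas phase stands at 29.6 kcal/mol above the minimum at the reactant end of the path; C9-C3 is 2.14 Å long (bond order 0.44), C11-C5 is 2.09 Å long (0.47).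

At 45% of that stretch the path is not yet at its end: the energy there lies 34.3 kcal/mol above the minimum at the product end of the path. The step drawn has a reaction energy in electronic energy between the minima at the two ends of the path at B3LYP-D3(BJ)/def2-SVP in the gas phase that comes to -4.7 kcal/mol. The path has a single stage.

How high is the barrier on that path? The calculation gives a barrier in electronic energy above the minimum at the reactant end of the path at B3LYP-D3(BJ)/def2-SVP in the gas phase that comes to 29.6 kcal/mol. Beside it stands a barrier in electronic energy above the minimum at the reactant end of the path at ωB97M-V/def2-TZVP//B3LYP-D3(BJ)/def2-SVP in the gas phase that comes to 36.0 kcal/mol.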